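To the forecaster, the two structures suggested a cycloaddition in which a three-atom dipole would add across a triple bond and close a five-membered ring in a single event. The reaction as drawn is `[CH:4]#[N+:8][NH-:6].Fc1ccc([C:2]#[CH:5])cc1>>Fc1ccc(-[c:2]2[cH:4][n:8][nH:6][cH:5]2)cc1`. Two bonds form, C4-C2 and N6-C5, and no bond of either molecule is cut. As for the names used below, partner A is `[CH:4]#[N+:8][NH-:6]`, which bears C4, N6 and N8, and partner B is `[CH:5]#[C:2]c1ccc(F)cc1`, which bears C2 and C5. C2 is the alkyne carbon that carries the fluorophenyl ring, and C5 is the terminal carbon with its hydrogen. C4 and N6 are the two ends of the three-atom chain, with N8 between them.

The forecaster reasoned that turning two pi bonds into two sigma bonds would release much energy. It reasoned further that a small dipole without substituents should react readily, and that conjugation with the aryl ring should help the alkyne somewhat. The para fluorine was thought to be a weak and distant influence. The barrier was therefore expected to be low, of the kind that the forecaster assumed for quick additions of unhindered dipoles to terminal alkynes.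

On the two new bonds the forecaster argued from opposing effects. The carbon end of the dipole was thought to be the stronger bonding terminus, so its bond should ordinarily be the shorter one. The forecaster reasoned that this end has to meet the aryl-bearing carbon, where access should be harder and where developing character would spread into the arene. The nitrogen end would meet the open terminal carbon. The forecaster concluded that the carbon-carbon contact should be slightly the shorter of the two at the saddle point. Both distances were expected to remain long against a formed single bond, and with a strongly energy-releasing outcome the forecaster inferred an early transition state.

Geometry comes before energy. In the optimised saddle point the reacting atoms form a ring of five atoms, and that structure has C4-C2 measuring 2.34 Å at the transition state. The forecast of 2.25 Å for C4-C2 is 0.09 Å shorter than the calculated value and counts as a hit. The other contact appears as N6-C5 measuring 2.37 Å. For the nitrogen end, the forecast of 2.35 Å for N6-C5 is 0.02 Å shorter than the calculated value and counts as a hit. For reference, the ring once closed shows C4-C2 measuring 1.43 Å at the product end of the path and N6-C5 measuring 1.36 Å.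

How far the electrons have moved is a separate question from the distances. Throughout, charges are IAO charges and bond orders are Wiberg bond orders in the IAO basis, at B3LYP-D3(BJ)/def2-SVP. Between the two new contacts, the bond order of C4-C2 at the transition state, 0.23, and that of N6-C5, 0.22, are about the same. The bonds that were already present respond as well: the computed structure carries a bond order of 2.58 for C2-C5 at the transition state and a bond order of 2.14 for C4-N8. Within the dipole, the nitrogen-nitrogen link has a bond order of 1.49 for N8-N6. Over the whole event, the two forming bonds have made 17% of their change in bond order on average. The path runs in one stage. Regarding the place of the saddle point along that path, the blind forecast that the transition state would be early holds: the saddle point is early.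

The charge that passes between the molecules can be read next: partner A has given up 0.05 e of charge at the transition state. The frontier orbitals speak to the same direction of flow, because the gap from the HOMO of partner A to the LUMO of partner B at B3LYP-D3(BJ)/def2-SVP, 5.4 eV, is smaller than the gap from the HOMO of partner B to the LUMO of partner A at B3LYP-D3(BJ)/def2-SVP, 5.9 eV.

Now the energies, for which a convention is needed: barriers are counted from the separated molecules; unless something else is named they are given in electronic energy, in the gas phase, at M06-2X/def2-TZVP//B3LYP-D3(BJ)/def2-SVP. The end point of the path is fixed by a reaction energy in electronic energy between the separate, relaxed molecules of the two sides at M06-2X/def2-TZVP//B3LYP-D3(BJ)/def2-SVP in the gas phase that comes to -107.0 kcal/mol. The climb at the level of the geometry can be divided into the cost of bending each molecule and what the bent molecules recover from one another: the 10.8 kcal/mol of electronic energy to distort partner A, the 6.9 kcal/mol of electronic energy to distort partner B and the electronic interaction energy of -10.3 kcal/mol between them add up to the barrier of 7.4 kcal/mol in electronic energy above the separated molecules at B3LYP-D3(BJ)/def2-SVP in the gas phase. The single-point refinement on the same geometry yields a barrier of 11.5 kcal/mol in electronic energy above the separated molecules at M06-2X/def2-TZVP//B3LYP-D3(BJ)/def2-SVP in the gas phase. Against that number, the blind forecast of 11.0 kcal/mol for the barrier in electronic energy above the separated molecules at M06-2X/def2-TZVP//B3LYP-D3(BJ)/def2-SVP in the gas phase lies 0.5 kcal/mol under the calculated value and counts as a hit.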